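`O=c1o[cH:5][cH:8][cH:1][cH:7]1.C/[CH:3]=[CH:9]/Br>>C[C@@H:3]1[C@@H:5]2OC(=O)[C@@H:7]([CH:1]=[CH:8]2)[C@H:9]1Br`

`O=c1o[cH:5][cH:8][cH:1][cH:7]1.C/[CH:9]=[CH:3]/C>>C[C@@H:9]1[C@H:7]2C(=O)O[C@H:5]([CH:8]=[CH:1]2)[C@H:3]1C`

Taken from left to right as drawn, the one reaction is a Diels-Alder reaction of a 2-pyrone with an alkene and so is the other.

The single change between the two structures is the group on C9: a bromine atom in the bromo member, a methyl group in the methyl member. On the left-hand side of each reaction stand two molecules. One is the pyrone, a six-membered ring of five carbons and one oxygen, with a carbonyl group beside that oxygen and double bonds at C7-C1 and C8-C5. The other is an alkene with its double bond at C9-C3, a methyl group on C3 and the varied group on C9. On the right-hand side stands one bicyclic molecule: a six-membered carbon ring spanned by the ring oxygen and the carbonyl carbon. This molecule has two bonds that the left-hand side lacks, as C7-C9 and C5-C3 form. C7-C1, C8-C5 and C9-C3 each drop to a single bond, and C1-C8 rises to a double bond. On the left-hand side, the bromine or methyl group sits directly on C9, an alkene carbon. On the right-hand side it sits on that same atom, now bonded to C7 and C3, so it stands on an atom whose bonds change.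

Reactants and products keep the structures optimised at B3LYP-D3(BJ)/def2-SVP, where their harmonic frequencies are computed as well; two reaction energies within 1.0 kcal/mol of each other are too close to call; otherwise the more negative one is named as the lower; the reaction energies compared come from the single level B3LYP-D3(BJ)/def2-SVP, for the gas phase; right-hand side less left-hand side, taken between the separate, relaxed molecules of the two sides: that is either member's reaction energy; the conditions behind a free energy are an ideal gas at 1 atm for each molecule, and 298.15 K; both reactions join two molecules into one; the entropy lost with the free motion of two molecules enters only the free energy, with a plus sign. The bromo member has a reaction energy of -26.4 kcal/mol in electronic energy, the methyl member one of -25.1 kcal/mol; the difference comes to 1.3 kcal/mol, and the lower value belongs to the bromo member. In free energy the reaction energy of the bromo member is -7.6 kcal/mol and that of the methyl member -6.3 kcal/mol; the bromo member's reaction energy is the lower of the two, by 1.3 kcal/mol. The methyl member's reaction energy less the bromo member's equals the energy of an exchange on paper, in which the methyl member's reaction runs forwards and the bromo member's backwards. Between electronic energy and free energy the shifts in reaction energy are +18.8 kcal/mol for the bromo member, +18.8 kcal/mol for the methyl member: the difference stays at +1.3 kcal/mol, the same to the tenth. For this class the count runs over 178 pairs, which draw on 125 reactions: a reaction energy shifts by 18.7 kcal/mol in the median, a difference by 0.3 kcal/mol (sizes only); eight in ten differences change by 0.7 kcal/mol at most; ranking is possible in electronic energy for 124 pairs: in free energy the ranking comes out the same in 109, opposite in none, too close to call in 15; this pair was itself counted. For one more pair from the class, take the difference in free energy to be its value in electronic energy: within 0.7 kcal/mol of that value eight times out of ten; the lower member stays the lower in 109 of 124 pairs that can be ranked; for a single reaction energy the median shift is 18.7 kcal/mol, two times the difference's 0.3 kcal/mol or more; agreement between the two settings is counted; the accuracy of the harmonic treatment is a separate matter. In this pair the difference is the same to the tenth at both settings, within the rule's 0.7 kcal/mol; and the bromo member keeps the lower reaction energy from electronic energy to free energy.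

How often such an estimate holds was counted on some computed cases of the class; for further cases it may hold less often.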